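What sits on the reacting atoms of `C[C:6](C)=[C:8]=O.FC(F)[C:7]#[CH:2]>>C[C:6]1(C)[C:8](=O)[C:7](C(F)F)=[CH:2]1`?

The step drawn here, read from left to right, is a [2+2] cycloaddition of a ketene with an alkyne to a cyclobutenone.

In the ketene, C6 carries two methyl groups and a double bond to C8. C8 carries a double bond to oxygen and no other substituent. Neither of these two carbons bears a hydrogen. In the alkyne, C7 and C2 share the triple bond. C7 carries the difluoromethyl group, whose carbon holds two fluorines and one hydrogen. C2 carries one hydrogen and stands at the end of the chain.

Which atoms of the two molecules become joined? Two bonds form, and each links a carbon of the ketene to a carbon of the alkyne. C6-C2 forms, so the carbon with the two methyl groups is joined to the hydrogen-bearing end of the alkyne. C8-C7 forms, so the carbon with the oxygen is joined to the carbon with the difluoromethyl group.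

What happens to the bonds already present? C6-C8 drops to a single bond. C7-C2 is a triple bond in the alkyne and a double bond in the product. No bond is drawn as broken: every methyl group, fluorine, hydrogen and the oxygen stays on its carbon.

What is new in the product? It has a four-membered ring of C6, C8, C7 and C2. C6 is a saturated ring carbon with its two methyl groups, C8 is a ketone carbon, C7 holds the difluoromethyl group, and C2 holds its hydrogen.

Barriers from the separated molecules, in electronic energy, in the gas phase, on geometries optimised at B3LYP-D3(BJ)/def2-SVP.

-0.2 kcal/mol: by so much this step's barrier moves from M06-2X/def2-TZVP, 29.2 kcal/mol, to ωB97M-V/def2-TZVP, 29.0 kcal/mol.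

The class's own record, 65 steps computed alike: a median move of -0.9 kcal/mol, eight of ten from -1.5 kcal/mol to 0.0 kcal/mol: this step lies inside that span.

In eight of ten or more of these steps the class's median, added to the barrier at M06-2X/def2-TZVP, gave the barrier at ωB97M-V/def2-TZVP to within 0.9 kcal/mol: on a next step of the class computed alike allow for that much.

This step's own sum, 28.3 kcal/mol, misses its barrier at ωB97M-V/def2-TZVP by 0.7 kcal/mol: within the allowance; with nothing added the two barriers lie 0.2 kcal/mol apart; this step is itself among the 65 steps counted.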